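`Br/[CH:6]=[CH:8]/[CH:3]=[CH2:1].COC(=O)[C:5](Br)=[CH2:2]`

The diene `[CH2:1]=[CH:3]/[CH:8]=[CH:6]/Br` carries a bromine on its end carbon C6, and its other end, C1, is a bare methylene. The partner alkene has a methylene end, C2, and a substituted carbon, C5, which bears an ester group and one halogen: bromine in `[CH2:2]=[C:5](Br)C(=O)OC`, the bromo member, and fluorine in `[CH2:2]=[C:5](F)C(=O)OC`, the fluoro member. Two bonds form, C1-C2 and C6-C5, and C3-C8 rises to a double bond, while C1-C3, C6-C8 and C2-C5 drop to single bonds. The product `COC(=O)[C@@:5]1(Br)[CH2:2][CH2:1][CH:3]=[CH:8][C@H:6]1Br` holds a six-membered ring. The one change sits on C5, an atom that gains a bond.

From the structures one would expect bromine on C5 to pull electron density through the bonds and give little back through its lone pairs. The forecaster reasoned that this would lower the empty orbital of the dienophile and stabilise negative charge developing at C5. Fluorine should help less, since its tight lone pairs would push back into the alkene. The forecaster judged that the extra size of bromine at C5 would cost only a little. The forecaster expected the bromo member to have the lower barrier and guessed a figure for the gap between the two.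

The level is ωB97M-V/def2-TZVP//B3LYP-D3(BJ)/def2-SVP in the gas phase and the energies are given in electronic energy, unless something else is named; a barrier is counted from the separated molecules. The blind forecast that the bromo member would have the lower barrier holds: the barrier in electronic energy above the separated molecules at ωB97M-V/def2-TZVP//B3LYP-D3(BJ)/def2-SVP in the gas phase for the fluoro member, 18.5 kcal/mol, is higher than that for the bromo member, 15.7 kcal/mol. On the size of the gap, the blind forecast of 1.5 kcal/mol for the gap by which the bromo member would lie below the other, both barriers taken in electronic energy above the separated molecules at ωB97M-V/def2-TZVP//B3LYP-D3(BJ)/def2-SVP in the gas phase, came out 1.3 kcal/mol too small, which counts as a hit. In the calculation, the barrier in electronic energy above the separated molecules at ωB97M-V/def2-TZVP//B3LYP-D3(BJ)/def2-SVP in the gas phase of the bromo member lies 2.8 kcal/mol below that of the fluoro member.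

Each transition state now comes up bond by bond, starting at the atom that was changed. By bond order is meant the Wiberg bond order in the IAO basis, by charge the IAO charge, at B3LYP-D3(BJ)/def2-SVP. For the bond that reaches C5, C6-C5 at the transition state of the fluoro member, 2.54 Å, is shorter than that bond at the transition state of the bromo member, 2.69 Å. For the bond between the methylene ends, C1-C2 at the transition state of the fluoro member, 2.03 Å, is longer than that bond at the transition state of the bromo member, 1.99 Å. The two bonds of one member can also be set side by side. C1-C2 is further along than C6-C5 at the transition state of the fluoro member, and at the transition state of the bromo member, C6-C5 is less advanced than C1-C2. The transition state is early in both members.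

Turning to the charges on the carbons of the alkene, the charge on C5 at the transition state of the fluoro member, 0.22 e, is more positive than that at the transition state of the bromo member, -0.14 e, and the charge on C2 at the transition state of the bromo member, -0.23 e, is more positive than that at the transition state of the fluoro member, -0.28 e. On the diene carbons, the two members are about the same in the charge on C1 and the charge on C6, all at the transition state. The step ends at the ring of the product, and the reaction energy in electronic energy between the separate, relaxed molecules of the two sides at ωB97M-V/def2-TZVP//B3LYP-D3(BJ)/def2-SVP in the gas phase for the bromo member, -51.1 kcal/mol, is lower than that for the fluoro member, -49.7 kcal/mol. For a second reading of the two barriers, the barrier in electronic energy above the separated molecules at B3LYP-D3(BJ)/def2-SVP in the gas phase for the bromo member, 7.4 kcal/mol, is lower than that for the fluoro member, 10.3 kcal/mol.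

Does the C6-C5 distance at the transition state go along with the barrier in this pair?

In this pair the lower barrier in electronic energy above the separated molecules at ωB97M-V/def2-TZVP//B3LYP-D3(BJ)/def2-SVP in the gas phase goes with the longer C6-C5 distance at the transition state.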